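`CCC[C:9]#[N+:3][S-:8].c1cc([C:1]#[CH:5])co1>>CCC[c:9]1[n:3][s:8][c:1](-c2ccoc2)[cH:5]1`

`COC(=O)C[C:9]#[N+:3][S-:8].c1cc([C:1]#[CH:5])co1>>COC(=O)C[c:9]1[n:3][s:8][c:1](-c2ccoc2)[cH:5]1`

As drawn, from left to right, either reaction is a 1,3-dipolar cycloaddition of a nitrile sulfide to an alkyne.

The one change between the two drawings is the group on C9: the propyl member carries a straight three-carbon chain there, and the (methoxycarbonyl)methyl member carries a methylene end joined to a methyl ester. Everything else in the drawings is shared. Each member starts from a nitrile sulfide, an open chain of three atoms, C9, N3 and S8, with a triple bond between C9 and N3, a formal plus charge on N3 and a formal minus charge on S8. The partner in each member is the same terminal alkyne: C5 carries the hydrogen, and C1 carries a furan ring, attached through a ring carbon that has no direct bond to the ring oxygen. Two bonds form, C9-C5 and S8-C1, and no bond breaks as drawn. C9-N3 and C5-C1 are triple bonds on the left of the arrow and ring bonds on the right. The changed group sits directly on C9, an atom at one end of a new bond, and its own atoms take no part in the bond changes. Each product is an isothiazole, a five-membered ring of C9, N3, S8, C1 and C5, with the nitrogen-sulfur bond of the nitrile sulfide kept in the ring. That ring carries the furan on C1, a hydrogen on C5, and on C9 the propyl or the (methoxycarbonyl)methyl group.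

Either member's barrier starts from the separated molecules; one set of geometries, from B3LYP-D3(BJ)/def2-SVP, serves both kinds of energy, and the harmonic frequencies come from there too; the numbers compared are barriers at B3LYP-D3(BJ)/def2-SVP in the gas phase; which barrier is the lower is said only for gaps over 1.0 kcal/mol; for the free energies every molecule counts as an ideal gas at 1 atm and 298.15 K; at the saddle point the two molecules move as one: of two molecules' translation and rotation only one molecule's is left, and the free energy counts that loss where the electronic energy does not.

In electronic energy the calculation gives 6.8 kcal/mol for the propyl member and 5.2 kcal/mol for the (methoxycarbonyl)methyl member; the (methoxycarbonyl)methyl member's is the lower by 1.6 kcal/mol.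

The propyl member comes to a barrier of 19.1 kcal/mol in free energy, the (methoxycarbonyl)methyl member to one of 18.1 kcal/mol; at 1.0 kcal/mol apart the two are too close to call.

The barriers move by +12.3 kcal/mol for the propyl member and by +12.9 kcal/mol for the (methoxycarbonyl)methyl member between electronic energy and free energy; the gap, the (methoxycarbonyl)methyl member's barrier less the propyl member's, goes from -1.6 kcal/mol to -1.0 kcal/mol: a move of 0.6 kcal/mol.

Across 343 counted pairs of 273 reactions in this class, a barrier's move has a median size of 11.8 kcal/mol, a gap's move one of 0.4 kcal/mol, and eight of ten gaps move by no more than 1.0 kcal/mol; counted over the 116 pairs whose gap is called in electronic energy: the same order in free energy in 84, the other order in none, too close to call in 32; this pair is one of those counted.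

Turning to a further pair of the class, the gap in free energy is estimated as the gap in electronic energy, plus or minus 1.0 kcal/mol in eight cases of ten; a single barrier is another matter: its median move, 11.8 kcal/mol, is at least twice the gap's, 0.4 kcal/mol; what is counted is what the change of the kind of energy does to a pair's gap, not the error of the harmonic treatment.

Here the gap moves by 0.6 kcal/mol, which is within the allowance of 1.0 kcal/mol; the pair's order, called in electronic energy, comes too close to call in free energy.

How often such an estimate holds was counted on some computed cases of the class; for further cases it may hold less often.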